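`C[S@+:6]([CH-:3]C1CC1)[C:9](C)(C)[CH3:7]`

As drawn, sulfur S6 carries three carbon groups: a methyl group, a tertiary butyl group attached through C9, and C3, which bears one hydrogen and a cyclopropyl ring. The formal charges sit side by side, plus on S6 and minus on C3. C7 is one methyl carbon of the tertiary butyl group, and H7 is one of its hydrogens. With labels on the reacting atoms, the step is `C[S@+:6]([CH-:3]C1CC1)[C:9](C)(C)[CH3:7]>>C[S:6][CH2:3]C1CC1.C[C:9](C)=[CH2:7]`. H7-C3 forms, H7-C7 and C9-S6 break, and C7-C9 rises to a double bond. The step drawn here, read from left to right, is an alpha',beta elimination of a free sulfonium ylide over five centres, the ylide carbon taking the beta hydrogen, giving an alkene and a sulfide.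

The forecaster reasoned that the ylide carbon should be a strong base. It reasoned that H7 would be held close to C3 with ease. The forecaster thought the bond from sulfur to the tertiary carbon would be long and weak. For the energy of the whole step, the forecaster reasoned that a charge-separated ylide would give two closed-shell neutral molecules. It expected a strong new H7-C3 bond to replace a weak C9-S6 bond.

For all that comes next, unless the sentence names something else, read every energy as electronic energy at ωB97M-V/def2-TZVP on geometries from B3LYP-D3(BJ)/def2-SVP in the gas phase and every barrier as measured from the reactant at its lowest located minimum. The saddle point stands at a barrier of 20.7 kcal/mol above the reactant at its lowest located minimum, in electronic energy at ωB97M-V/def2-TZVP//B3LYP-D3(BJ)/def2-SVP in the gas phase. The blind forecast of 20.0 kcal/mol for the barrier in electronic energy above the reactant at its lowest located minimum at ωB97M-V/def2-TZVP//B3LYP-D3(BJ)/def2-SVP in the gas phase was 0.7 kcal/mol too low, which counts as a hit.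

From where is the count taken? A second starting point yields a barrier of 20.7 kcal/mol above the minimum at the reactant end of the path, in electronic energy at ωB97M-V/def2-TZVP//B3LYP-D3(BJ)/def2-SVP in the gas phase.

The level of theory is the next thing to vary. Level after level on the same structures (the saddle point and the minima on both sides, from B3LYP-D3(BJ)/def2-SVP), the barrier in electronic energy above the reactant at its lowest located minimum in the gas phase reads 10.0 kcal/mol at B3LYP-D3(BJ)/def2-SVP, 14.0 kcal/mol at B3LYP-D3(BJ)/def2-TZVP, 12.1 kcal/mol at PBE0-D3(BJ)/def2-SVP, 15.4 kcal/mol at ωB97X-D/def2-SVP and 20.7 kcal/mol at ωB97M-V/def2-TZVP. Set against the geometry's own level, from B3LYP-D3(BJ)/def2-SVP to B3LYP-D3(BJ)/def2-TZVP//B3LYP-D3(BJ)/def2-SVP the barrier, counted from the reactant at its lowest located minimum, rises by 4.0 kcal/mol; both barriers are in electronic energy in the gas phase. In the same comparison, from B3LYP-D3(BJ)/def2-SVP to PBE0-D3(BJ)/def2-SVP//B3LYP-D3(BJ)/def2-SVP the barrier, counted from the reactant at its lowest located minimum, rises by 2.1 kcal/mol; both barriers are in electronic energy in the gas phase. A third comparison is of the same kind: from B3LYP-D3(BJ)/def2-SVP to ωB97X-D/def2-SVP//B3LYP-D3(BJ)/def2-SVP the barrier, counted from the reactant at its lowest located minimum, rises by 5.4 kcal/mol; both barriers are in electronic energy in the gas phase.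

The continuum media come last. One solvent gives two results: going from the gas phase to a conductor-like polarizable continuum model of acetonitrile at B3LYP-D3(BJ)/def2-SVP, in electronic energy, raises the barrier, counted from the reactant at its lowest located minimum, by 1.1 kcal/mol, and going from the gas phase to the SMD (solvation model based on density) continuum model of acetonitrile at B3LYP-D3(BJ)/def2-SVP, in electronic energy, raises the barrier, counted from the reactant at its lowest located minimum, by 1.2 kcal/mol. The second solvent comes next: going from the gas phase to a conductor-like polarizable continuum model of toluene at B3LYP-D3(BJ)/def2-SVP, in electronic energy, moves the barrier, counted from the reactant at its lowest located minimum, by 0.6 kcal/mol: the two values count as about the same, and going from the gas phase to the SMD (solvation model based on density) continuum model of toluene at B3LYP-D3(BJ)/def2-SVP, in electronic energy, moves the barrier, counted from the reactant at its lowest located minimum, by 0.3 kcal/mol: the two values count as about the same.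

The step closes with a reaction energy that comes to -33.9 kcal/mol between the minima at the two ends of the path, in electronic energy at ωB97M-V/def2-TZVP//B3LYP-D3(BJ)/def2-SVP in the gas phase. The same ends carry a reaction energy that comes to -37.0 kcal/mol between the minima at the two ends of the path, in electronic energy at B3LYP-D3(BJ)/def2-SVP in the gas phase. The step also has a reaction energy that comes to -29.7 kcal/mol between the separate, relaxed molecules of the two sides, in electronic energy at ωB97M-V/def2-TZVP//B3LYP-D3(BJ)/def2-SVP in the gas phase. The blind forecast of -32.0 kcal/mol for the reaction energy in electronic energy between the separate, relaxed molecules of the two sides at ωB97M-V/def2-TZVP//B3LYP-D3(BJ)/def2-SVP in the gas phase was 2.3 kcal/mol too low.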